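`C1CCC([S@:7]([S:5][CH3:2])=[O:4])C1`

The ring in which the bonds change, that of the reacting atoms at the saddle point, runs through five atoms, H2, C2, S5, S7 and O4, in the reaction `C1CCC([S@:7]([S:5][CH3:2])=[O:4])C1>>[CH2:2]=[S:5].C1CCC([S:7][OH:4])C1`. The step drawn here, read from left to right, is a syn elimination of a thiosulfinate over five centres, giving a thiocarbonyl compound and a sulfenic acid. In the reactant `[CH3:2][S:5][S@:7](=[O:4])C1CCCC1`, S7 carries the cyclopentyl ring, the doubly bonded oxygen O4 and the sulfur S5, and S5 carries the methyl carbon C2, which bears H2. The H2-C2 bond breaks and the H2-O4 bond forms. The S5-S7 bond breaks. C2-S5 rises to a double bond, and S7-O4 drops to a single bond. The thiocarbonyl compound `[CH2:2]=[S:5]` is a methylene end on S5, and in the sulfenic acid `[OH:4][S:7]C1CCCC1`, O4 now bears the former H2. B3LYP-D3(BJ)/def2-SVP, gas phase, for energies, geometries and harmonic frequencies alike; in this class one molecule passes through the saddle point, and both barriers count from the reactant at its lowest located minimum. Zero-point energy is what a molecule's vibrations keep at absolute zero; a barrier takes in its change from starting point to saddle point. This step's barrier goes from 18.1 kcal/mol in electronic energy to 14.8 kcal/mol with zero-point energy: by -3.3 kcal/mol. The corrections of 96 counted steps of the class have a median of -3.5 kcal/mol; four fifths lie from -3.9 kcal/mol to -3.3 kcal/mol; the step told here lies at the upper end of that range. On a further step of the class take 3.5 kcal/mol off the electronic barrier and keep a margin of 0.4 kcal/mol: that held in at least four of five counted steps. For this step the median correction gives 14.6 kcal/mol, the computed barrier 14.8 kcal/mol: a gap of 0.2 kcal/mol, inside the margin. A basis as small as def2-SVP describes oxidised sulfur poorly. B3LYP-D3(BJ)/def2-SVP puts this step's electronic barrier too low: on the same geometries ωB97M-V/def2-TZVP gives 28.7 kcal/mol.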